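`[BH3-:4][NH3+:5].Fc1cc(F)cc([CH:3]=[O:7])c1>>[BH2:4][NH2:5].Fc1cc(F)cc([CH2:3][OH:7])c1`

`[BH3-:4][NH3+:5].Fc1cccc([CH:3]=[O:7])c1>>[BH2:4][NH2:5].Fc1cccc([CH2:3][OH:7])c1`

The two reactions shown share their class: either one, taken from left to right as drawn, is a transfer of two hydrogens from an amine borane to a carbonyl group.

The single change between the two structures is one ring substituent: where the 3,5-difluorophenyl member carries a second fluorine atom on the ring, the 3-fluorophenyl member carries a hydrogen atom. The left-hand side of each reaction holds two molecules. One is the amine borane, in which B4 is bonded to N5; B4 bears H4 and a formal negative charge, and N5 bears H5 and a formal positive charge. The other is an aldehyde, whose carbonyl carbon C3 is double-bonded to O7 and attached to the fluorinated ring. The right-hand side also holds two molecules: an aminoborane, with B4 bonded to N5 and both formal charges gone, and an alcohol. In both members H5-O7 and H4-C3 are new bonds, H5-N5 and B4-H4 are lost, and C3-O7 drops to a single bond. The changed position lies further off, on the left-hand and right-hand sides alike: C3 is joined to a ring carbon, and the changed substituent stands meta to that carbon. It sits on no atom whose bonds change and on no neighbour of one.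

Lower means further towards the negative; at 1.0 kcal/mol or less apart, two reaction energies are too close to call; the structures of reactants and products were optimised once, in the gas phase, and both media use them; the reaction energies compared are electronic ones, from the single level B3LYP-D3(BJ)/def2-SVP; one definition serves both members: right-hand side less left-hand side, taken between the separate, relaxed molecules of the two sides.

Taken in the gas phase, the reaction energy is -19.2 kcal/mol in the 3,5-difluorophenyl member's case and -18.4 kcal/mol in the 3-fluorophenyl member's; with a difference of 0.8 kcal/mol no lower member is named.

The 3,5-difluorophenyl member has a reaction energy of -9.1 kcal/mol in a conductor-like polarizable continuum model of acetonitrile, the 3-fluorophenyl member one of -8.0 kcal/mol; the two differ by 1.1 kcal/mol, with the 3,5-difluorophenyl member the lower.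

On paper, the 3-fluorophenyl member's reaction forwards and the 3,5-difluorophenyl member's backwards add up to an exchange, whose energy is the 3-fluorophenyl member's reaction energy less the 3,5-difluorophenyl member's.

The shifts from the gas phase to the conductor-like model of acetonitrile are +10.1 kcal/mol (the 3,5-difluorophenyl member) and +10.4 kcal/mol (the 3-fluorophenyl member); with its sign, the difference is +0.8 kcal/mol before and +1.1 kcal/mol after the change, 0.3 kcal/mol apart.

In this class, where 271 pairs of 249 reactions are counted, this change of medium shifts a reaction energy by 10.4 kcal/mol and the difference within a pair by 0.6 kcal/mol, median sizes; in eight pairs out of ten the difference changes by at most 1.3 kcal/mol; for the 198 pairs that can be ranked in the gas phase, the ranking in the conductor-like model of acetonitrile is the same in 183, reversed in 1 and too close to call in 14; the pairs counted for the class include this pair.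

On a further pair from this class, take the difference as it stands in the gas phase and use that value in the conductor-like model of acetonitrile: eight pairs out of ten stay within 1.3 kcal/mol; the lower member stays the lower in 183 of 198 pairs that can be ranked; for a single reaction energy the median shift is 10.4 kcal/mol: at least twice a difference's 0.6 kcal/mol; the 1.3 kcal/mol reflects how the differences scatter, not how accurate the continuum model is.

In this pair the difference changes by 0.3 kcal/mol, within the rule's 1.3 kcal/mol; the call is too close in the gas phase; in the conductor-like model of acetonitrile the lower reaction energy belongs to the 3,5-difluorophenyl member.

How often such an estimate holds was counted on some computed cases of the class; for further cases it may hold less often.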